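The bonds to be made and changed are named by the atom labels of the reaction as drawn: `C/[N+:6]([CH2-:5])=[CH:7]/C#N.N#C[C:2](C#N)=[CH2:1]>>C[N:6]1[CH2:5][C:2](C#N)(C#N)[CH2:1][C@H:7]1C#N`. As drawn, from left to right, this step is a 1,3-dipolar cycloaddition of an azomethine ylide to an alkene. Two bonds form, C7-C1 and C5-C2, and C1-C2 drops to a single bond; no bond breaks outright in the drawing. The azomethine ylide `[CH2-:5]/[N+:6](C)=[CH:7]\C#N` offers a chain of three heavy atoms, C5, N6 and C7. C5 is a methylene carbon with a negative formal charge. N6, in the middle of the chain, carries the positive formal charge and a methyl group, and it is doubly bonded to C7. C7 bears one hydrogen and one cyano group, so the two ends of the chain differ: one has two hydrogens, the other a hydrogen and a cyano group. The alkene `[CH2:1]=[C:2](C#N)C#N` also has two different ends. C1 is a methylene end with two hydrogens, whereas C2 bears two cyano groups and no hydrogen. The labels pair these ends crosswise: the cyano-bearing C7 joins the methylene carbon C1, and the methylene carbon C5 joins the doubly substituted C2. The three cyano groups appear unchanged on both sides of the arrow, and the methyl group stays on N6. The two new bonds close a five-membered ring in the product `C[N:6]1[CH2:5][C:2](C#N)(C#N)[CH2:1][C@H:7]1C#N`, made up of N6, C5, C2, C1 and C7, and this product carries no formal charges. N6 is now a ring nitrogen with three single bonds, C2 is a quaternary carbon holding its two cyano groups, and C7 is a stereocentre, drawn with a defined configuration. Geometries from B3LYP-D3(BJ)/def2-SVP; on them electronic energies in the gas phase, barriers from the complex of the two partners. From the separated molecules this step's barrier at M06-2X/def2-TZVP reads -9.1 kcal/mol: the minus sign means that the saddle point lies below them; they first bind to a complex 9.8 kcal/mol below them, and from that complex the barriers here are counted. This step's barrier is 0.7 kcal/mol at M06-2X/def2-TZVP and 0.7 kcal/mol at ωB97M-V/def2-TZVP: it moves by 0.0 kcal/mol. Of its class 308 steps are computed alike: for them that move has a median of -0.3 kcal/mol, and eight of ten lie between -0.6 kcal/mol and +0.2 kcal/mol: this step lies inside that span. The class's median move, -0.3 kcal/mol, is small: what counts on a next step of this class computed alike is the allowance: the barrier at M06-2X/def2-TZVP with the median added came within 0.5 kcal/mol of the barrier at ωB97M-V/def2-TZVP in eight of ten or more of these steps. On this step itself 0.7 kcal/mol with the median added gives 0.4 kcal/mol, 0.3 kcal/mol from the 0.7 kcal/mol at ωB97M-V/def2-TZVP: within that allowance; with nothing added the two barriers lie 0.0 kcal/mol apart; this step is one of the 308 steps counted.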